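`[CH:3]#[N+:1][NH-:7].CC(C)(C)O[C:5](C)=[CH2:6]`

Two bonds have to be made, C3-C6 and N7-C5, and the drawing of the reaction names them: `[CH:3]#[N+:1][NH-:7].CC(C)(C)O[C:5](C)=[CH2:6]>>CC(C)(C)O[C@@:5]1(C)[NH:7][N:1]=[CH:3][CH2:6]1`. One partner, `[CH:3]#[N+:1][NH-:7]`, is a chain of three atoms: C3 carries one hydrogen and stands in a triple bond to N1, N1 bears a formal positive charge, and N7 carries one hydrogen and a formal negative charge. N1 stands in the middle, bonded to both ends of the chain. The other partner, `CC(C)(C)O[C:5](C)=[CH2:6]`, has a double bond between C6, a methylene end, and C5, which also holds a methyl group and an oxygen with a tert-butyl group on it. Each end of the chain meets one end of this double bond: C3 goes to C6, and N7 goes to C5. With these two links in place, C6-C5 drops to a single bond, and the triple bond C3-N1 drops to a double bond. The product `CC(C)(C)O[C@@:5]1(C)[NH:7][N:1]=[CH:3][CH2:6]1` holds a five-membered ring. Its atoms run N7, N1, C3, C6, C5, and C5 keeps the methyl group and the oxygen.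

The step drawn here, read from left to right, is a 1,3-dipolar cycloaddition of a nitrile imine to an alkene.

The distances to watch along the path are those of C3 to C6 and of N7 to C5. Where does the transition state lie? The transition state is reached at 20% of the stretch of the path in which the bonds change. Energies are given in electronic energy at B3LYP-D3(BJ)/def2-SVP in the gas phase and a barrier is counted from the complex of the two partners, unless something else is named. The charges are IAO charges and the bond orders are of Wiberg's kind, in the IAO basis. The atoms to look at are C3 and C6, then N7 and C5: once 20% of the stretch of the path in which the bonds change lies behind, the electronic energy at B3LYP-D3(BJ)/def2-SVP in the gas phase has come to 12.0 kcal/mol above the complex of the two partners; C3-C6 measures 2.16 Å (bond order 0.32), N7-C5 measures 2.81 Å (0.10).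

How high is this climb? The calculation arrives at a barrier of 12.0 kcal/mol at B3LYP-D3(BJ)/def2-SVP in the gas phase, in electronic energy, above the complex of the two partners. Beside it stands a barrier of 14.5 kcal/mol at ωB97M-V/def2-TZVP//B3LYP-D3(BJ)/def2-SVP in the gas phase, in electronic energy, above the complex of the two partners.

Which of the two new bonds has come further at the transition state? At the transition state, N7-C5 is less advanced than C3-C6. And how far have the two come by then? At the transition state the two forming bonds stand, on average, at 21% of their change in bond order; under 40% counts as early and over 60% as late, so it is early; the per cent of the stretch measures something else, the place on the way.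

Do C3-C6 and N7-C5 change together or one after the other? Along the path C3-C6 changes before N7-C5. C3-C6 has made half of its change by 30% of the stretch of the path in which the bonds change, and N7-C5 has made half of its change by 65% of that stretch. The path runs in one stage.

N7 and C5 are the atoms to look at again, with C3 and C6 beside them: once 99% of the stretch of the path in which the bonds change lies behind, the electronic energy at B3LYP-D3(BJ)/def2-SVP in the gas phase has come to 43.2 kcal/mol below the complex of the two partners; C3-C6 measures 1.51 Å (bond order 1.01), N7-C5 measures 1.64 Å (0.86). At 99% of that stretch the path is not yet at its end: the energy there lies 11.2 kcal/mol above the minimum at the product end of the path. For the step as drawn, the calculation finds a reaction energy of -54.4 kcal/mol at B3LYP-D3(BJ)/def2-SVP in the gas phase, in electronic energy, between the minima at the two ends of the path.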